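Groups first, as drawn in `CC[C:2]1=[CH:3][CH:6]=[CH:7]C1.FC(F)C[CH:4]=[O:9]>>CC[C@@:2]12C[C@@H:7]([CH:6]=[CH:3]1)[C@@H:4](CC(F)F)[O:9]2`: an ethyl group stands on C2 of the five-membered ring, C3, C6 and C7 each carry one hydrogen, and a ring methylene links C7 back to C2. In the aldehyde, C4 bears one hydrogen and a difluoroethyl chain, and O9 is doubly bonded to C4.

Which bonds must change? C7-C4 forms and C2-O9 forms, and a bridged ring closes. In the product, C4-O9 drops to a single bond, C7-C6 and C3-C2 drop to single bonds, and C6-C3 rises to a double bond. The transition state is the endo one, with the reacting atoms in a ring of six.

The step drawn here, read from left to right, is a hetero-Diels-Alder reaction of a diene with a heterodienophile.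

How hard should this be? The forecaster reasoned that the difluoroethyl chain would draw electrons from the carbonyl and help the diene donate into it. It reasoned that an aliphatic aldehyde would still not count as strongly activated. The forecaster assumed that simple aldehydes would add sluggishly to such a ring in the absence of acid. So the transition state should stay demanding.

And the energy of the whole step? The forecaster reasoned that two pi bonds would be traded for a carbon-oxygen and a carbon-carbon single bond. It thought that the bicyclic skeleton and the lost aldehyde pi bond would both cost energy. A moderate net gain should remain.

For the numbers that follow, energies are given in electronic energy at ωB97M-V/def2-TZVP//B3LYP-D3(BJ)/def2-SVP in the gas phase and a barrier is counted from the separated molecules, unless something else is named. The calculation arrives at a barrier that comes to 14.8 kcal/mol above the separated molecules, in electronic energy at ωB97M-V/def2-TZVP//B3LYP-D3(BJ)/def2-SVP in the gas phase. The blind forecast of 27.0 kcal/mol for the barrier in electronic energy above the separated molecules at ωB97M-V/def2-TZVP//B3LYP-D3(BJ)/def2-SVP in the gas phase was 12.2 kcal/mol too high.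

From where is that barrier counted? Two partners offer two places to start: the separated molecules and the complex that they form. The second zero brings a barrier that comes to 21.4 kcal/mol above the complex of the two partners, in electronic energy at ωB97M-V/def2-TZVP//B3LYP-D3(BJ)/def2-SVP in the gas phase. The distance between the two zeros has its own figure on the optimised structures. Counted from the complex of the two partners the barrier in electronic energy at B3LYP-D3(BJ)/def2-SVP in the gas phase is 8.2 kcal/mol higher than counted from the separated molecules. One caution: in a basis of this size each partner borrows the other's basis functions once the two are close, which lowers the complex and the transition state by a few kcal/mol against the separated molecules (basis-set superposition).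

What does changing the functional do on the same structures? One set of structures, the saddle point and the minima on both sides as optimised at B3LYP-D3(BJ)/def2-SVP, gives a barrier in electronic energy above the separated molecules in the gas phase of 11.6 kcal/mol at B3LYP-D3(BJ)/def2-SVP, 14.3 kcal/mol at M06-2X/6-311+G(d,p), 12.8 kcal/mol at M06-2X/6-31G(d), 17.0 kcal/mol at ωB97X-D/def2-TZVP and 14.8 kcal/mol at ωB97M-V/def2-TZVP. Taken singly, going from B3LYP-D3(BJ)/def2-SVP to M06-2X/6-31G(d)//B3LYP-D3(BJ)/def2-SVP, in electronic energy in the gas phase, raises the barrier, counted from the separated molecules, by 1.2 kcal/mol, and going from B3LYP-D3(BJ)/def2-SVP to M06-2X/6-311+G(d,p)//B3LYP-D3(BJ)/def2-SVP, in electronic energy in the gas phase, raises the barrier, counted from the separated molecules, by 2.7 kcal/mol. Likewise, going from B3LYP-D3(BJ)/def2-SVP to ωB97X-D/def2-TZVP//B3LYP-D3(BJ)/def2-SVP, in electronic energy in the gas phase, raises the barrier, counted from the separated molecules, by 5.4 kcal/mol.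

Last comes a continuum around the molecules, with two models for each of two solvents. Going from the gas phase to a conductor-like polarizable continuum model of acetonitrile at B3LYP-D3(BJ)/def2-SVP, in electronic energy, raises the barrier, counted from the separated molecules, by 1.4 kcal/mol. In the same solvent, going from the gas phase to the SMD (solvation model based on density) continuum model of acetonitrile at B3LYP-D3(BJ)/def2-SVP, in electronic energy, raises the barrier, counted from the separated molecules, by 2.6 kcal/mol. A further pair covers the other solvent. Going from the gas phase to a conductor-like polarizable continuum model of toluene at B3LYP-D3(BJ)/def2-SVP, in electronic energy, moves the barrier, counted from the separated molecules, by 0.8 kcal/mol: the two values count as about the same. Going from the gas phase to the SMD (solvation model based on density) continuum model of toluene at B3LYP-D3(BJ)/def2-SVP, in electronic energy, raises the barrier, counted from the separated molecules, by 1.8 kcal/mol.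

Where does the step lead? The step shows a -17.0 kcal/mol reaction energy between the separate, relaxed molecules of the two sides, in electronic energy at ωB97M-V/def2-TZVP//B3LYP-D3(BJ)/def2-SVP in the gas phase. The blind forecast of -13.0 kcal/mol for the reaction energy in electronic energy between the separate, relaxed molecules of the two sides at ωB97M-V/def2-TZVP//B3LYP-D3(BJ)/def2-SVP in the gas phase was 4.0 kcal/mol too high. The path has a -10.2 kcal/mol reaction energy between the minima at the two ends of the path, in electronic energy at ωB97M-V/def2-TZVP//B3LYP-D3(BJ)/def2-SVP in the gas phase. The optimised structures give a -5.8 kcal/mol reaction energy between the minima at the two ends of the path, in electronic energy at B3LYP-D3(BJ)/def2-SVP in the gas phase.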